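Notes to self on the four-membered ring closure. What the forecaster could see: the two drawn structures, the list of bonds that change, the level and medium, and the questions asked. What stayed hidden from the forecaster: every energy, length and bond order of the calculation.

The structures first. The open-chain reactant is `C[C:1](C)=[N:3]/[C:8](O)=[CH:5]\N` and the ring product is `C[C:1]1(C)[N:3]=[C:8](O)[CH:5]1N`. C1 carries two methyl groups and is doubly bonded to N3. N3 is joined to C8, which carries the hydroxyl group. C8 is doubly bonded to C5, which carries the amino group. The chain runs C1, N3, C8, C5, so joining its two ends gives a ring of four atoms in the product. C1-C5 forms. C8-C5 drops to a single bond, C8-N3 rises to a double bond, and C1-N3 drops to a single bond.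

Now the forecast. The forecaster reasoned that the closure should cost energy, because conjugation along the open chain would be given up for a small ring. It reasoned that the amino and hydroxyl groups should stabilise the open form, so the product was expected to lie above the reactant. From that the forecaster inferred that the transition state should look like the product, with the ring almost made. The forecaster argued that the two end carbons would have to come close before the new bond counted for anything, so the separation was expected to be that of a stretched single bond. The forecaster concluded that the barrier should exceed that of ordinary pericyclic closures to roomier rings, because conjugation would be destroyed while the ring was being built.

On to the geometry of the saddle point, where the reacting atoms form a ring of four atoms. The optimised structure has a C1-C5 distance of 2.26 Å at the transition state. The forecast of 2.10 Å for C1-C5 came out 0.16 Å too short. For reference, the closed ring shows a C1-C5 distance of 1.58 Å at the product end of the path.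

A convention before any energy: barriers are counted from the minimum at the reactant end of the path; unless something else is named they are given in electronic energy, in the gas phase, at ωB97M-V/def2-TZVP//B3LYP-D3(BJ)/def2-SVP. In the calculation, the closure meets a barrier of 42.0 kcal/mol in electronic energy above the minimum at the reactant end of the path at ωB97M-V/def2-TZVP//B3LYP-D3(BJ)/def2-SVP in the gas phase. On the height of that climb, the blind forecast of 40.0 kcal/mol for the barrier in electronic energy above the minimum at the reactant end of the path at ωB97M-V/def2-TZVP//B3LYP-D3(BJ)/def2-SVP in the gas phase came out 2.0 kcal/mol too low, which counts as a hit.

What remains is how far along the bonds are at the top. A second convention: by bond order is meant the Wiberg bond order in the IAO basis, by charge the IAO charge, at B3LYP-D3(BJ)/def2-SVP. At the saddle point I find C1-C5 with a bond order of 0.43 at the transition state, and C1-C5 has made 42% of its change in bond order. The other three bonds of the ring come as C8-C5 with a bond order of 1.23, C8-N3 with a bond order of 1.48 and C1-N3 with a bond order of 1.25. Along the path the bonds change in one stage. As to where the saddle point sits on the path, the blind forecast that the transition state would be late does not hold: the saddle point is central.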